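The benzyl member is drawn as `c1ccc(CS[C:1]([O:8][CH2:5][CH:9]=[CH2:3])=[S:2])cc1>>c1ccc(CS[C:1](=[O:8])[S:2][CH2:3][CH:9]=[CH2:5])cc1`, and the 4-bromophenyl member as `Brc1ccc(S[C:1]([O:8][CH2:5][CH:9]=[CH2:3])=[S:2])cc1>>Brc1ccc(S[C:1](=[O:8])[S:2][CH2:3][CH:9]=[CH2:5])cc1`. Read from left to right, both reactions drawn here are of one class: each is a [3,3] rearrangement of an O-allylic thiono compound to the S-allylic thiolo compound, drawn as one step.

The single change between the two structures is the group on the unlabelled sulfur: a benzyl group in the benzyl member, a 4-bromophenyl group in the 4-bromophenyl member. In the benzyl member a methylene carbon links this sulfur to a phenyl ring; in the 4-bromophenyl member a ring carbon is bonded to the sulfur directly, with bromine on the opposite ring carbon. Each reactant has a central carbon, C1, bonded to three atoms: the doubly bonded S2, the unlabelled sulfur, and O8. O8 bears an allyl chain, with C5 as its oxygen-bound methylene, C9 as its middle carbon and C3 as its terminal methylene. In both reactions the bond S2-C3 forms and the bond O8-C5 breaks. C1-O8 rises to a double bond, S2-C1 drops to a single bond, C5-C9 rises to a double bond, and C9-C3 drops to a single bond. C1, S2, C3, C9, C5 and O8 are the six atoms of the reacting ring. The changed group lies outside this ring, on the sulfur that neighbours C1. Each product has O8 doubly bonded to C1 and the allyl chain on S2, bound through C3, while the unlabelled sulfur keeps its benzyl or 4-bromophenyl group.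

No structure is optimised anew in the solvent model: the geometries are the gas-phase ones; all barriers here are electronic energies from one level, B3LYP-D3(BJ)/def2-SVP; gaps of 1.0 kcal/mol or less are left uncalled; the zero of both barriers is the reactant at its lowest located minimum. In the gas phase the barrier is 22.9 kcal/mol for the benzyl member and 26.4 kcal/mol for the 4-bromophenyl member: the two lie 3.5 kcal/mol apart, and the benzyl member has the lower barrier. The barriers in a conductor-like polarizable continuum model of toluene are 22.6 kcal/mol for the benzyl member and 25.1 kcal/mol for the 4-bromophenyl member; the gap is 2.5 kcal/mol, and the lower barrier is the benzyl member's. Going from the gas phase to the conductor-like model of toluene, the barrier of the benzyl member moves by -0.3 kcal/mol, that of the 4-bromophenyl member by -1.3 kcal/mol; taken as the 4-bromophenyl member's barrier less the benzyl member's, the gap is +3.5 kcal/mol in the gas phase and +2.5 kcal/mol in the conductor-like model of toluene, a move of 1.0 kcal/mol. Across 143 counted pairs of 121 reactions in this class, the same change of medium moves a barrier by 0.9 kcal/mol in the median and a pair's gap by 0.3 kcal/mol, sizes without sign; eight of ten gaps move by 0.7 kcal/mol or less; counted over the 79 pairs whose gap is called in the gas phase: the same order in the conductor-like model of toluene in 72, the other order in none, too close to call in 7; the count holds this pair too. For a further pair of this class, the gap in the conductor-like model of toluene is usually found within 0.7 kcal/mol of the gap in the gas phase; the barriers themselves move at least twice as far: 0.9 kcal/mol in the median against 0.3 kcal/mol; these numbers leave aside how near the continuum model comes to the truth. Here the gap moves by 1.0 kcal/mol and so lies beyond the 0.7 kcal/mol that eight of ten keep; and the order stands: the lower barrier is the benzyl member's in the gas phase and in the conductor-like model of toluene.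

How often such an estimate holds was counted on some computed cases of the class; for further cases it may hold less often.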